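`[CH3:7][CH2:2][C:1]([N:6]1[CH2:5]CN(S(c2ccc(F)cc2)(=O)=O)CC[CH2:3]1)=[O:4]`

The part that moves is the bond C1-N6, which joins the carbonyl carbon of a propanoyl group to a ring nitrogen, and you asked what it costs to spin that group about this bond. Here is the molecule. `[CH3:7][CH2:2][C:1]([N:6]1[CH2:5]CN(S(c2ccc(F)cc2)(=O)=O)CC[CH2:3]1)=[O:4]` The ring has seven members and holds two nitrogens: N6 carries the propanoyl group, and the other carries a sulfonyl group bonded to a fluorine-bearing benzene ring. The step is a turn about the bond from carbon to nitrogen of a tertiary amide. Four atoms serve as markers: C3 and C5 flank N6 in the ring, O4 sits on C1, and C7 ends the ethyl chain. The origin of both geometries and energies is a neural network potential, OrbMol v2.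

The forecaster began from the partial double bond between C1 and N6, reasoning that rotation about it broke the donation of the N6 lone pair into the carbonyl. Both ring neighbours of N6, C3 and C5, were methylene carbons, so the forecaster judged the two amide forms almost equal in energy, separated only by the ring's asymmetry, with C3 leading to the sulfonyl nitrogen through a three-carbon bridge and C5 through a two-carbon one. The ethyl group on C1 seemed to crowd the ring methylene opposite O4, which would destabilise the starting form and trim the barrier a little, and the flexible ring seemed ready to let N6 pyramidalise at the saddle point. The sulfonyl group, set apart from N6 by the ring carbons, was thought to withdraw electrons only weakly, though enough to make N6 a slightly poorer donor and take a touch off the barrier. With nothing around the molecule in the gas phase, the polar planar amide gained no extra stabilisation, which also pointed to a lower barrier than in a polar medium. The forecaster favoured the path on which the N6 lone pair pointed so as to limit repulsion with O4. All this led to a barrier ordinary for a tertiary amide in the gas phase, with the axis stretching at the transition state toward a single bond to a pyramidal nitrogen.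

Now the computed path. In the starting form C3 stands on the side of O4, and in the final form C5 does. Energies are gas-phase electronic energy, counted from the starting form, except where stated. The turn meets a barrier of 15.7 kcal/mol in electronic energy and a barrier of 15.2 kcal/mol in free energy at 298 K, Grimme's treatment of low modes. The path began from a single initial conformer. The guess for the barrier in electronic energy, 16.0 kcal/mol, lay 0.3 kcal/mol too high. The end lies at 0.9 kcal/mol in electronic energy against the start, which counts as level. The free energy of the step at 298 K comes to 1.1 kcal/mol.

Now look at the geometry along the path. C1-N6 is 1.37 Å in the starting form, 1.45 Å at the top of the barrier and 1.37 Å in the final form. The guess of 1.45 Å for the axis at the transition state met the computed value. The sum of the three bond angles at N6 goes from 358° in the starting form to about 335° at the top of the barrier and to 358° in the final form. C1-O4 goes from 1.22 Å through 1.20 Å at the top of the barrier to 1.22 Å. Two ring torsions track the motion. The torsion angle O4-C1-N6-C3 is about 5° in the starting form, 63° at the top of the barrier and about -165° in the final form. The torsion angle O4-C1-N6-C5 runs from about 165° in the starting form to -62° at the top of the barrier and to about -5° in the final form. At the top of the barrier C3 and C5 straddle the carbonyl plane and lean toward O4. At the top of the barrier the torsion angle C7-C2-C1-O4 comes to 0°; it is about 5° in the starting form and about -95° in the final form. C2-C1 turns as well on the way.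

One boundary belongs to this path. Just one of the two paths over the top was computed. A last word concerns the origin of these energies. The potential imitates ωB97M-V/def2-TZVPD.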